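Notes to self, worked from the drawing alone. Start at the reactant end of the path, with two separate molecules and every bond still as drawn on the left of this scheme: `C/[N+:3]([O-:6])=[CH:2]/c1cccc(Cl)c1.C[C:9]#[CH:4]>>C[N:3]1[O:6][CH:4]=[C:9](C)[C@H:2]1c1cccc(Cl)c1`.

As drawn, from left to right, this step is a 1,3-dipolar cycloaddition of a nitrone to an alkyne.

The nitrone is the left-hand molecule. Its reacting chain runs C2, N3, O6: C2 is double-bonded to N3, N3 carries the formal plus charge, and O6 is a terminal oxygen carrying the formal minus charge. The alkyne is propyne, with C9 triple-bonded to C4.

Next, what sits on those atoms. C2 bears one hydrogen and a phenyl ring with a chlorine meta to the point of attachment. N3 bears a methyl group. O6 is bonded to N3 alone. On the alkyne, C4 is the terminal carbon with its one hydrogen, and C9 is the internal carbon with a methyl group.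

Now the bookkeeping, left to right. Two bonds form: C2-C9 and O6-C4. Nothing in the drawing breaks outright. C2-N3 drops to a single bond. C9-C4 goes from triple to double, and it is the one double bond of the new ring. N3-O6 is drawn as a single bond on both sides. The formal charges on N3 and O6 are gone in the product, where N3 is neutral with three single bonds.

Keep the orientation straight, because it is easy to flip in memory. The oxygen end of the nitrone goes to the hydrogen-bearing alkyne carbon, and the aryl-bearing carbon goes to the methyl-bearing alkyne carbon. Reading round the product ring: N3, O6, C4, C9, C2, back to N3. The methyl group on C9 therefore stands next to C2 in the product. C2 is now a saturated stereocentre, drawn with one configuration, and it carries its hydrogen, the aryl group, N3 and C9. C4 keeps its hydrogen and is now bonded to O6.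

At the saddle point the reacting atoms C2, N3, O6, C4 and C9 form a ring of five atoms.

At B3LYP-D3(BJ)/def2-SVP in the gas phase: electronic energies, counted from the complex of the two partners; a bond's progress is the share made of its change in Wiberg bond order between the path's two ends. 19.9 kcal/mol up to the saddle point, -36.3 kcal/mol from end to end of the path. The saddle point has C2-C9 at 2.23 Å (bond order 0.32) and O6-C4 at 2.03 Å (bond order 0.37). There the two forming bonds have come 33% of their way on the mean; in its class, 223 steps computed alike, the median is 31% and eight of ten lie between 28% and 33%: this step lies at the upper edge of that span, within a point of its end. Cut in two at their median reaction energy, -43.3 kcal/mol, these steps part so: the more downhill half has its saddle points at a median of 29%, the other half at 32%: in this class the bonds have come less far at the saddle points of the more downhill steps; this step is of the less downhill half. Its class beside two others computed alike, in the order of their median reaction energies; each gives that median and the median of how far the bonds have come at the saddle points: this step's own class, 223 steps: -43.3 kcal/mol, 31%; 66 steps of the kind a transfer of two hydrogens from formic acid to a carbonyl group, drawn as one step: -17.7 kcal/mol, 42%; 90 steps of the kind a retro-Diels-Alder loss of an alkyne from a 7-oxanorbornadiene to a furan: +11.2 kcal/mol, 60%. A next step of this step's class has 3 points to allow for around the class's median: eight of ten or more of its steps keep within that; less far the more downhill that next step is.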